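One starting structure, two paths. Here it is: `c1coc([C:5](=[CH2:11])/[CH:7]=[CH:4]\[CH:2]=[CH:6]/[CH3:10])n1`. I walk along the chain. C10 is a methyl carbon and carries H10. C10 is joined to C6, C6 is double-bonded to C2, C2 is single-bonded to C4, C4 is double-bonded to C7, and C7 is single-bonded to C5. C5 is double-bonded to the methylene end C11 and also bears a five-membered ring with nitrogen and oxygen in it. So three double bonds alternate with single bonds from C6 out to C11.

Both paths start the same way: H10 must leave C10. What differs is where H10 lands. The one-five hydrogen shift to Z-alkene is drawn like this: `C=C(c1ncco1)/[CH:7]=[CH:4]\[CH:2]=[CH:6]/[CH3:10]>>C=C(c1ncco1)[CH2:7]/[CH:4]=[CH:2]\[CH:6]=[CH2:10]`. H10 goes to C7, and H10-C7 forms. H10-C10 breaks. C10-C6 rises to a double bond and C2-C4 rises to a double bond. C6-C2 drops to a single bond and C4-C7 drops to a single bond. C7 ends up with two hydrogens, and the alternation stops there.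

The one-seven hydrogen shift to EZ-alkenes is drawn like this: `c1coc([C:5](=[CH2:11])/[CH:7]=[CH:4]\[CH:2]=[CH:6]/[CH3:10])n1>>c1coc(/[C:5]([CH3:11])=[CH:7]/[CH:4]=[CH:2]\[CH:6]=[CH2:10])n1`. H10 goes to C11, and H10-C11 forms. H10-C10 breaks here too. C10-C6 and C2-C4 again rise to double bonds, and C6-C2 and C4-C7 again drop to single bonds. C7-C5 rises to a double bond and C5-C11 drops to a single bond. C11 ends up as a new methyl group, and three double bonds alternate from C10 out to C5.

I write down what is open. How far has each new bond to H10 come at its transition state? Does H10-C10 keep pace with it? How high is each barrier? Which path does the calculation favour? Where do the two products lie?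

I go to the one-five transition state, and I need a yardstick for bonds. The bond orders are of Wiberg's kind, in the IAO basis, at B3LYP-D3(BJ)/def2-SVP. I look at the new bond at C7. H10-C7 has made 47% of its change in bond order at the transition state of the one-five hydrogen shift to Z-alkene path. I turn to the one-seven transition state and the new bond at C11. H10-C11 has made 47% of its change in bond order at the transition state of the one-seven hydrogen shift to EZ-alkenes path.

Now the energies. What follows is electronic energy at ωB97M-V/def2-TZVP on geometries from B3LYP-D3(BJ)/def2-SVP in the gas phase, with each barrier counted from the reactant at its lowest located minimum, wherever nothing else is named. I place both saddle points. From the one-seven hydrogen shift to EZ-alkenes path to the one-five hydrogen shift to Z-alkene path the barrier in electronic energy above the reactant at its lowest located minimum at ωB97M-V/def2-TZVP//B3LYP-D3(BJ)/def2-SVP in the gas phase goes up by 15.0 kcal/mol, from 24.6 kcal/mol to 39.6 kcal/mol. For the fork itself, the one-seven hydrogen shift to EZ-alkenes path is favoured over the one-five hydrogen shift to Z-alkene path, of the paths computed.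

The two products are still open: `C=C/C=C\CC(=C)c1ncco1` and `C=C/C=C\C=C(/C)c1ncco1`. The reaction energy in electronic energy between the reactant and the product, each at its lowest located minimum at ωB97M-V/def2-TZVP//B3LYP-D3(BJ)/def2-SVP in the gas phase on the one-five hydrogen shift to Z-alkene path, 1.1 kcal/mol, is higher than that on the one-seven hydrogen shift to EZ-alkenes path, -4.3 kcal/mol.

Now I set the transition states side by side. The two paths are about the same in the mean share of their change in bond order that the two forming and breaking bonds have made, the share of its change in bond order that H10-C10 has made and the synchronicity, all at the transition state. What differs is the atom that takes H10: C7 on one path, C11 on the other. On the one-five path I ask how H10-C10 stands against the new bond. At the transition state of the one-five hydrogen shift to Z-alkene path, H10-C10 and H10-C7 are about equally far along. The same question goes to the one-seven path. At the transition state of the one-seven hydrogen shift to EZ-alkenes path, H10-C10 and H10-C11 are about equally far along. And where on its path does each saddle point stand? The transition state is central in both paths. I close with the second pair of barriers. The barrier in electronic energy above the reactant at its lowest located minimum at B3LYP-D3(BJ)/def2-SVP in the gas phase on the one-seven hydrogen shift to EZ-alkenes path, 17.2 kcal/mol, is lower than that on the one-five hydrogen shift to Z-alkene path, 37.1 kcal/mol.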